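Which bonds are made and broken in this reaction, and between which labelled atoms? `[CH:6]#[N+:8][CH2-:4].O=[N+]([O-])c1ccc([C:7]#[CH:1])cc1>>O=[N+]([O-])c1ccc([C:7]2=[CH:1][CH2:4][N:8]=[CH:6]2)cc1`

As drawn, from left to right, this step is a 1,3-dipolar cycloaddition of a nitrile ylide to an alkyne.

What does each partner bring? The nitrile ylide is a chain of three heavy atoms. C6 carries one hydrogen and is triple-bonded to N8; N8 bears a formal positive charge and is singly bonded to C4; C4 is a methylene end with a formal negative charge. In the alkyne, C7 is triple-bonded to C1. C1 carries one hydrogen, and C7 carries a benzene ring with a nitro group in the para position.

Which atoms join? C6-C7 forms, linking the hydrogen-bearing end of the ylide to the ring-bearing alkyne carbon. C4-C1 forms at the other end, linking the methylene carbon to the hydrogen-bearing alkyne carbon. No bond breaks as drawn.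

What does the product look like? C7, C1, C4, N8 and C6 make up a five-membered ring. C7 and C1 are joined by a double bond in place of the triple one, N8 is double-bonded to C6, and N8 and C4 carry no formal charge.

The level is B3LYP-D3(BJ)/def2-SVP throughout, and the kind of energy is electronic; as its zero a barrier has the separated molecules; a solvent model enters by single points alone, on the geometries optimised in the gas phase.

For this step a barrier of 4.7 kcal/mol in the gas phase stands beside one of 5.8 kcal/mol in a conductor-like polarizable continuum model of acetonitrile; that makes a shift of +1.1 kcal/mol.

Taking the 305 counted steps of the class together, the median of the shifts is +1.8 kcal/mol, and +1.1 kcal/mol to +2.6 kcal/mol is the span of eight in ten; this step is one of the counted; it lies at the lower edge of that span.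

If a further step of this class is in question, its barrier in the gas phase plus 1.8 kcal/mol stands for the one in the conductor-like model of acetonitrile, the margin being 0.8 kcal/mol, the span's greatest distance from the median; what the margin covers is the shift's spread among the counted steps, not a model's error.

Taking this step as the case, 4.7 kcal/mol plus 1.8 kcal/mol is 6.5 kcal/mol; in the conductor-like model of acetonitrile the calculation finds 5.8 kcal/mol; the two lie 0.7 kcal/mol apart, inside the margin; with nothing added the gap would be 1.1 kcal/mol.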